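Student: Which barrier does this step have in each of two kinds of calculation, and what do I allow for on a next step of its kind?

Tutor: Begin with the drawing, `[H]/N=[C:8](/C)[CH2:4][CH:1](N)[NH2:5]>>N[CH:1]=[CH2:4].[H]/N=[C:8](/C)[NH2:5]`, and the groups that sit on its reacting atoms. A class here gathers steps in which the same bonds change; in this step a carbon-nitrogen bond forms, a carbon-carbon bond breaks, a carbon-nitrogen bond breaks and a carbon-carbon single bond becomes a double bond; its fellow members are steps that start from one molecule, from two public data sets, recomputed here. Membership goes by the changing bonds and by which of them share an atom, not by what else the molecule bears; the largest member has 10 non-hydrogen atoms.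

The reactant, `[H]/N=[C:8](/C)[CH2:4][CH:1](N)[NH2:5]`, is an open chain running through C8, C4 and C1. C8 is an imine carbon: it bears a double bond to a nitrogen carrying one hydrogen, and it bears a methyl group. C4 is a methylene group between C8 and C1. C1 bears one hydrogen and two amino groups, one of them the group of N5, the other unlabelled. Two bonds break: C4-C8 and C1-N5. The one molecule comes apart into two. New in `[H]/N=[C:8](/C)[NH2:5]` is the bond C8-N5, and C8 now bears N5 in place of C4. New in `[CH2:4]=[CH:1]N` is the double bond C1-C4, and C1 now bears its amino group and one hydrogen on that double bond, with C4 as the methylene end. At the saddle point the reacting atoms C1, C4, C8 and N5 form a ring of four atoms.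

Barriers from the minimum at the reactant end of the path, in electronic energy, in the gas phase, on geometries optimised at B3LYP-D3(BJ)/def2-SVP. From M06-2X/def2-TZVP to ωB97M-V/def2-TZVP this step's barrier goes from 68.5 kcal/mol to 68.2 kcal/mol: by -0.3 kcal/mol. Of its class 419 steps are computed alike: for them that move has a median of +0.1 kcal/mol, and eight of ten lie between -1.2 kcal/mol and +1.2 kcal/mol: this step lies inside that span. A small median move, +0.1 kcal/mol: the allowance is what to mind; the barrier at ωB97M-V/def2-TZVP of a next step computed alike is estimated by its barrier at M06-2X/def2-TZVP with the class's median added, give or take 1.3 kcal/mol: in the class itself that held for eight of ten or more of the steps. If nothing is added, this step's barrier at M06-2X/def2-TZVP is 0.3 kcal/mol off the one at ωB97M-V/def2-TZVP; adding the median gives 68.6 kcal/mol and leaves 0.4 kcal/mol: within the allowance; on this step the median added makes the miss larger, not smaller. This step is itself among the 419 steps counted.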